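In `Fc1ccc([C:6]#[N+:4][CH2-:7])cc1.COC[C:9]#[N:2]>>COC[C:9]1=[N:2][CH2:7][N:4]=[C:6]1c1ccc(F)cc1`, two bonds have to be made, C6-C9 and C7-N2, and none is drawn as breaking. C6 is the carbon of `[CH2-:7][N+:4]#[C:6]c1ccc(F)cc1` that bears the fluorophenyl ring and is bonded to N4. C7 is the methylene end of the same molecule, also bonded to N4. As drawn, N4 carries a positive formal charge and C7 a negative one, and the product shows neither charge. The partner `COC[C:9]#[N:2]` brings C9 and N2 as its cyano group, and C9 bears the methoxymethyl group. The bond C9-N2 is drawn triple in this reactant and double in the product, and C6-N4 of the other reactant likewise goes from triple to double. The product `COC[C:9]1=[N:2][CH2:7][N:4]=[C:6]1c1ccc(F)cc1` holds a five-membered ring. Its ring runs through C6, C9, N2, C7 and N4, in that sequence.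

The step drawn here, read from left to right, is a 1,3-dipolar cycloaddition of a nitrile ylide to a nitrile.

What number does one quote as the barrier of this step, and how far does that number move as the kind of energy changes? What follows is electronic energy at ωB97M-V/def2-TZVP on geometries from B3LYP-D3(BJ)/def2-SVP in the gas phase wherever nothing else is named, with each barrier counted from the separated molecules. On that footing the saddle point presents a 5.3 kcal/mol barrier in electronic energy above the separated molecules at ωB97M-V/def2-TZVP//B3LYP-D3(BJ)/def2-SVP in the gas phase.

The first correction to that figure is zero-point energy, and the saddle point then shows a 6.7 kcal/mol barrier in electronic energy with zero-point energy above the separated molecules at ωB97M-V/def2-TZVP//B3LYP-D3(BJ)/def2-SVP in the gas phase. Enthalpy is the next kind, and the calculation places the step at a 6.2 kcal/mol barrier in enthalpy above the separated molecules at ωB97M-V/def2-TZVP//B3LYP-D3(BJ)/def2-SVP in the gas phase. Free energy comes after it, and in its harmonic form the saddle point has a 19.0 kcal/mol barrier in free energy (harmonic, 1 atm) above the separated molecules at ωB97M-V/def2-TZVP//B3LYP-D3(BJ)/def2-SVP in the gas phase. In terms of the shift, going from electronic energy to free energy (harmonic, 1 atm) at B3LYP-D3(BJ)/def2-SVP in the gas phase raises the barrier, counted from the separated molecules, by 13.7 kcal/mol.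

The harmonic form is open to one further choice. The treatment of low modes after Grimme gives each vibration an entropy lying between that of a harmonic oscillator and that of a free rotor, nearer the rotor the softer the vibration, and it leaves zero-point energy and enthalpy harmonic. With that treatment the step shows a 20.0 kcal/mol barrier in free energy (low modes after Grimme, 1 atm) above the separated molecules at ωB97M-V/def2-TZVP//B3LYP-D3(BJ)/def2-SVP in the gas phase.

The last choice is the standard state. The harmonic treatment on this choice gives a 17.1 kcal/mol barrier in free energy (harmonic, 1 M) above the separated molecules at ωB97M-V/def2-TZVP//B3LYP-D3(BJ)/def2-SVP in the gas phase. The treatment after Grimme gives an 18.1 kcal/mol barrier in free energy (low modes after Grimme, 1 M) above the separated molecules at ωB97M-V/def2-TZVP//B3LYP-D3(BJ)/def2-SVP in the gas phase.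

Where does the step lead once the ring has closed? The step has a reaction energy of -56.7 kcal/mol in electronic energy between the minima at the two ends of the path at ωB97M-V/def2-TZVP//B3LYP-D3(BJ)/def2-SVP in the gas phase. The calculation also gives a reaction energy of -53.1 kcal/mol in electronic energy between the minima at the two ends of the path at B3LYP-D3(BJ)/def2-SVP in the gas phase.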